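The forecaster could see the two drawn structures, the list of bonds that change, and the method to be used. It could see no energy, no distance and no geometry of the saddle point. The starting material is `C/C(=N\C(=O)NO)N(C)C` and the product is `CN(C)C(C)(N=C=O)NO`; with labels on the reacting atoms the step reads `CN(C)/[C:8](C)=[N:2]/[C:5](=[O:4])[NH:1]O>>CN(C)[C:8](C)([N:2]=[C:5]=[O:4])[NH:1]O`.

Read off the drawings, the step moves one group within one molecule. N1 is the nitrogen that carries the hydroxyl group. In the starting material it sits on the carbonyl carbon C5. In the product it sits on C8, the carbon that also carries a methyl group and the dimethylamino group. N1-C8 forms and N1-C5 breaks. N2 bridges the two carbons throughout. C8-N2 drops to a single bond, and C5-N2 rises to a double bond, so C5 ends up as the middle carbon of an isocyanate group. The reacting atoms N1, C5, N2 and C8 form a ring of four atoms at the transition state.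

From these structures the forecaster reasoned that the starting material is stabilised by delocalisation from the dimethylamino group across C8 and N2 toward the carbonyl group. It reasoned that the product gives this up at C8 and receives only an isocyanate in return. The step was therefore expected to cost energy, and the transition state was expected to lie toward the product side. The forecaster thought that a four-membered cyclic arrangement would be costly to reach. It reasoned that N1 would have to approach C8 from a poorly aligned direction. The forecaster argued that the push of the dimethylamino lone pair and the ready departure of the isocyanate should ease the climb somewhat, though it was mistaken about the departure: the isocyanate forms in place and stays bonded to C8. For the geometry, the forecaster inferred that the new bond to C8 would already be fairly short, while the bond to C5 would be stretched but not yet released.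

Now to the optimised saddle point, starting with its geometry. The structure has a single imaginary frequency of 187i cm-1, which marks it as a proper transition state on the path. For the forming bond the calculation finds an N1-C8 distance of 1.67 Å at the transition state, against an N1-C8 distance of 1.49 Å at the product end of the path. The blind forecast of 1.85 Å for N1-C8 at the transition state came out 0.18 Å too long. The breaking bond begins with an N1-C5 distance of 1.37 Å at the reactant end of the path and shows an N1-C5 distance of 1.67 Å at the transition state. On this second distance, the forecast of 1.98 Å for N1-C5 came out 0.31 Å too long.

Distances are one measure; how the bonding itself is shared out is another. A word on terms: by bond order is meant the Wiberg bond order in the IAO basis, by charge the IAO charge, at B3LYP-D3(BJ)/def2-SVP. The migrating nitrogen holds on to both carbons, with a bond order of 0.68 for N1-C8 at the transition state and a bond order of 0.61 for N1-C5. In terms of progress, N1-C8 has made 71% of its change in bond order, and N1-C5 has made 48% of its change in bond order. The bridge through N2 can be followed in the same way: the computed structure has a bond order of 1.02 for C8-N2 and a bond order of 1.52 for C5-N2. The carbonyl oxygen is part of the change as well, with a bond order of 1.71 for C5-O4. Putting the forming and breaking bonds on one scale, on average the two forming and breaking bonds stand at 60% of their change in bond order. As to where the saddle point lies along the path, the blind forecast that the transition state would be late does not hold: this is a central transition state.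

What remains is the energy. The convention comes first: the level is M06-2X/def2-TZVP//B3LYP-D3(BJ)/def2-SVP in the gas phase and the energies are given in electronic energy, unless something else is named; a barrier is counted from the minimum at the reactant end of the path. Between starting material and product the calculation gives a 14.7 kcal/mol reaction energy in electronic energy between the minima at the two ends of the path at M06-2X/def2-TZVP//B3LYP-D3(BJ)/def2-SVP in the gas phase. The climb to the four-membered ring comes out as a 38.6 kcal/mol barrier in electronic energy above the minimum at the reactant end of the path at M06-2X/def2-TZVP//B3LYP-D3(BJ)/def2-SVP in the gas phase. The blind forecast of 36.0 kcal/mol for the barrier in electronic energy above the minimum at the reactant end of the path at M06-2X/def2-TZVP//B3LYP-D3(BJ)/def2-SVP in the gas phase came out 2.6 kcal/mol too low.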